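In `C/[CH:3]=[CH:6]/[CH2:5][SiH:9](C)C>>C[C@@H:3]([CH:6]=[CH2:5])[SiH:9](C)C`, Si9-C3 forms. Si9-C5 breaks in the same step. As drawn, from left to right, this step is a 1,3-silyl shift of an allylsilane. The reactant is an open-chain molecule built from one silicon atom and six carbon atoms. Its four-carbon backbone runs from a methyl group through C3 and C6 to C5. C3 and C6 each carry one hydrogen, and the double bond between them is drawn trans. C5 is a methylene group joined to C6 and to Si9. Besides C5, Si9 bears one hydrogen and two methyl groups. The three labelled carbon atoms make up the allyl unit, with C5 and C3 as its ends and C6 in the middle. In the same step, C5-C6 rises to a double bond and C6-C3 drops to a single bond. C6 has no bond to silicon in either structure. The silicon-hydrogen bond and both silicon-methyl bonds appear in reactant and product alike, and Si9 has four substituents on each side. Every hydrogen stays on its own atom, and the two molecules are isomers. The product, `[CH2:5]=[CH:6][C@H:3](C)[SiH:9](C)C`, is new in its Si9-C3 bond and its C5-C6 double bond. C5 is now a terminal methylene end. C3 now bears silicon, a methyl group, one hydrogen and the vinyl group, four different substituents. It is a stereocentre, drawn as one enantiomer. Electronic energies in the gas phase, barriers from the reactant at its lowest located minimum; both levels on geometries from B3LYP-D3(BJ)/def2-SVP. The barrier of this step: 51.4 kcal/mol at B3LYP-D3(BJ)/def2-SVP; 50.1 kcal/mol at B3LYP-D3(BJ)/def2-TZVP; the move, -1.3 kcal/mol. Over 34 steps of the class, computed alike, that change has a median of -1.3 kcal/mol; its middle eight tenths run from -1.6 kcal/mol to -1.1 kcal/mol: this step lies inside that span. The barrier at B3LYP-D3(BJ)/def2-SVP with the class's median added came within 0.3 kcal/mol of the barrier at B3LYP-D3(BJ)/def2-TZVP in eight of ten or more of these steps: allow for as much on a next step of the class. Held against this step: the sum, 50.1 kcal/mol, lies 0.0 kcal/mol from the barrier at B3LYP-D3(BJ)/def2-TZVP, 50.1 kcal/mol: inside the allowance.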